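`CCOC(=O)c1ccc(-[c:7]2[n:2][s:6][c:8](=O)[o:4]2)cc1`

How far can I get with this step just by looking at the structures, and where along its path does the top of the climb come?

Start with what sits on the atoms that react; the drawing alone tells you that. The left-hand molecule holds a five-membered ring. Going round it you meet C7, N2, S6, C8 and O4, and O4 closes back onto C7. C7 carries a benzene ring, and that benzene ring has an ethyl ester group in the para position. C8 carries a carbonyl oxygen and stands between S6 and O4. N2 and S6 bear nothing beyond their ring neighbours. Here is the step as drawn: `CCOC(=O)c1ccc(-[c:7]2[n:2][s:6][c:8](=O)[o:4]2)cc1>>CCOC(=O)c1ccc([C:7]#[N+:2][S-:6])cc1.O=[C:8]=[O:4]`.

Now compare the two sides of the arrow, atom by atom. The ester group and the benzene ring look the same on both sides, so your attention belongs on the five-membered ring. Two bonds break, C7-O4 and S6-C8. C8 and O4 leave with the carbonyl oxygen as carbon dioxide, and C8-O4 rises to a double bond. C7 and N2 stay joined and are drawn with a triple bond. S6 remains on N2, with a positive charge on N2 and a negative charge on S6.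

As drawn, from left to right, this step is a loss of carbon dioxide from a 1,3,4-oxathiazol-2-one to a nitrile sulfide.

Let me give you what a forecaster would say from the structures alone. The forecaster reasoned that S6-C8 was the softer and longer of the two breaking bonds. It expected S6-C8 to stretch first, with C7-O4 lagging behind. With C8 already a carbonyl carbon, pushing it toward carbon dioxide was expected to be easy once sulfur let go. The forecaster concluded that the step would be a single event, since neither fragment with only one bond cut would be a sensible intermediate. It judged that the reaction would run downhill once the ring was opened, but it reasoned that two bonds would still have to be stretched. The transition state should therefore sit roughly midway, with the ring already noticeably opened. It reasoned that fragmentations of this kind would require heating, and it inferred its figure for the barrier from that.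

Now we can walk along the path and test all of this. We need two conventions for the walk. Unless something else is named, an energy here is an electronic energy at B3LYP-D3(BJ)/def2-SVP in the gas phase, and a barrier is counted from the minimum at the reactant end of the path. The bond orders are of Wiberg's kind, in the IAO basis and the charges are IAO charges. At each stop, read the same things: the energy, and then the length and bond order of each of the two breaking bonds.

So where does the top of the climb lie? The transition state comes at 49% of the stretch of the path in which the bonds change. Stop there and look at the two ring bonds. 49% into the stretch of the path in which the bonds change, the electronic energy at B3LYP-D3(BJ)/def2-SVP in the gas phase stands at 34.2 kcal/mol above the minimum at the reactant end of the path; C7-O4 is 2.04 Å long (bond order 0.28), S6-C8 is 2.22 Å long (0.51).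

Now the height of this pass, taken as a barrier. The calculation assigns the step a barrier in electronic energy above the minimum at the reactant end of the path at B3LYP-D3(BJ)/def2-SVP in the gas phase that comes to 34.2 kcal/mol. Beside it stands a barrier in electronic energy above the minimum at the reactant end of the path at ωB97M-V/def2-TZVP//B3LYP-D3(BJ)/def2-SVP in the gas phase that comes to 42.2 kcal/mol. The blind forecast of 30.0 kcal/mol for the barrier in electronic energy above the minimum at the reactant end of the path at B3LYP-D3(BJ)/def2-SVP in the gas phase was 4.2 kcal/mol too low.

Next, compare the two bonds at this same saddle point, because that tells you where it stands on the path. The blind forecast that the transition state would be central does not hold: judged by how far the bond changes have come, the transition state is late.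

Do the two bonds change together, or one after the other? At the transition state, C7-O4 is further along than S6-C8. Each bond also has its own midpoint on the path. C7-O4 is half changed at 33% of the stretch of the path in which the bonds change, and S6-C8 is half changed at 48% of that stretch. The blind forecast that S6-C8 would change before C7-O4 along the path has the numbers leaning against it: they put C7-O4 ahead, though not by enough on every measure for a firm call. The forecast that the path would run in one stage holds: the path runs in one stage.

Now look at the same two ring bonds once more. 96% into the stretch of the path in which the bonds change, the electronic energy at B3LYP-D3(BJ)/def2-SVP in the gas phase stands at 20.4 kcal/mol above the minimum at the reactant end of the path; C7-O4 is 2.45 Å long (bond order 0.02), S6-C8 is 2.69 Å long (0.11). The point at 96% of that stretch is not the path's end: its energy stands 12.1 kcal/mol above the minimum at the product end of the path. The step as drawn has a reaction energy in electronic energy between the minima at the two ends of the path at B3LYP-D3(BJ)/def2-SVP in the gas phase that comes to 8.3 kcal/mol. At this level, the forecast that the reaction would run downhill does not hold for the step as a whole, which is uphill. B3LYP-D3(BJ)/def2-SVP puts this step's reaction energy too low: on the same geometries ωB97M-V/def2-TZVP gives +17.6 kcal/mol.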